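Student: What barrier and what transition state does `C[C:7](C)=[S+:8][O-:9].C[C:6]#[C:4]c1ccoc1>>C[C:7]1(C)[S:8][O:9][C:6](C)=[C:4]1c1ccoc1` have, and how close can one get from the structures alone?

Tutor: The forecaster thought at once of the furyl ring on C4. It reasoned that this ring would extend conjugation and, probably mistakenly, that it would give the contact between C7 and C4 the larger orbital overlap; such a ring usually puts the larger frontier coefficient on the far alkyne carbon, C6. Let me tell the rest in the order it came, and first look at what is drawn. C7 carries two methyl groups and is joined to S8, and S8 is joined to O9. C4 carries the furan ring, and C6 carries a methyl group. Two new bonds must form, C7-C4 and O9-C6, and they close a five-membered ring.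

The forecaster pictured the oxygen end as the more remote partner and mistook it for the softer one, though oxygen is the harder end of a sulfine. It concluded that the carbon-carbon bond would be considerably further along than the carbon-oxygen bond. The forecaster inferred a shorter distance for C7-C4 and a longer one for O9-C6 at the saddle point. For the barrier, the forecaster argued that the alkyne would resist because its linear geometry would have to distort. It thought that sulfines were only modest dipoles, so the distortion cost should be significant. It reasoned that a strongly exothermic closure would keep the transition state from lying late. The forecaster judged the barrier from this weighing of costs, and it concluded that the transition state would sit in the central region of the path, neither early nor late.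

Now to the calculation. The step drawn here, read from left to right, is a 1,3-dipolar cycloaddition of a sulfine (a thiocarbonyl oxide) to an alkyne. Here partner A is `C[C:7](C)=[S+:8][O-:9]`, which bears C7, S8 and O9, and partner B is `C[C:6]#[C:4]c1ccoc1`, which bears C4 and C6. You asked two things, so we take the geometry now and keep the barrier for the end.

How long are the two new contacts at the top of the path? The optimised structures have C7-C4 at 1.53 Å at the product end of the path and C7-C4 at 2.35 Å at the transition state. The forecast of 2.25 Å for C7-C4 came out 0.10 Å too short, which counts as a hit. The carbon-oxygen contact comes with O9-C6 at 1.36 Å at the product end of the path and O9-C6 at 2.02 Å at the transition state. The forecast of 2.40 Å for O9-C6 came out 0.38 Å too long.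

How far have the bonds come by then? For that question, by bond order is meant the Wiberg bond order in the IAO basis, by charge the IAO charge, at B3LYP-D3(BJ)/def2-SVP. The saddle point carries a C7-C4 bond order of 0.29 at the transition state and an O9-C6 bond order of 0.35. Among the bonds already drawn, it has a C7-S8 bond order of 1.30, a C4-C6 bond order of 2.34 and an S8-O9 bond order of 1.11. C7-C4 has made 29% of its change in bond order, and O9-C6 has made 33% of its change in bond order. The blind forecast that the carbon-carbon bond would be considerably further along does not hold. The two forming bonds have made 31% of their change in bond order on average. The blind forecast that the transition state would be central does not hold: the saddle point is early.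

Is there an intermediate on the way? The path has a single stage, with a synchronicity of 0.94 at the transition state. At the transition state, O9-C6 and C7-C4 are about equally far along.

How do the frontier orbitals of the two molecules line up? Partner A has the HOMO of partner A at -6.4 eV at B3LYP-D3(BJ)/def2-SVP and the LUMO of partner A at -1.8 eV at B3LYP-D3(BJ)/def2-SVP. Partner B has the HOMO of partner B at -6.1 eV at B3LYP-D3(BJ)/def2-SVP and the LUMO of partner B at -0.3 eV at B3LYP-D3(BJ)/def2-SVP. The gap from the HOMO of partner B to the LUMO of partner A at B3LYP-D3(BJ)/def2-SVP, 4.3 eV, is smaller than the gap from the HOMO of partner A to the LUMO of partner B at B3LYP-D3(BJ)/def2-SVP, 6.1 eV. Does either molecule hand charge to the other? The partners carry a net charge of -0.01 e on partner A at the transition state and a net charge of 0.01 e on partner B at the transition state.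

Now the energies: barriers are counted from the complex of the two partners; unless something else is named they are given in electronic energy, in the gas phase, at ωB97M-V/def2-TZVP//B3LYP-D3(BJ)/def2-SVP. What does it cost to bring the two partners into this shape? The electronic distortion energy of partner B at B3LYP-D3(BJ)/def2-SVP in the gas phase, 13.8 kcal/mol, is smaller than that of partner A, 15.1 kcal/mol. The 15.1 kcal/mol of electronic energy to distort partner A, the 13.8 kcal/mol of electronic energy to distort partner B and the electronic interaction energy of -15.0 kcal/mol between them add up to the barrier of 13.9 kcal/mol in electronic energy above the separated molecules at B3LYP-D3(BJ)/def2-SVP in the gas phase. Does the surrounding medium matter for the climb? Going from the gas phase to the SMD (solvation model based on density) continuum model of toluene at B3LYP-D3(BJ)/def2-SVP, in electronic energy, raises the barrier, counted from the separated molecules, by 3.2 kcal/mol. Going from the gas phase to the SMD (solvation model based on density) continuum model of acetonitrile at B3LYP-D3(BJ)/def2-SVP, in electronic energy, raises the barrier, counted from the separated molecules, by 4.6 kcal/mol. How much energy does the whole step set free? The two ends of the path differ by a reaction energy in electronic energy between the minima at the two ends of the path at ωB97M-V/def2-TZVP//B3LYP-D3(BJ)/def2-SVP in the gas phase that comes to -39.8 kcal/mol.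

And how high is the climb itself, the number you asked for? One cross-check is a 32.5 kcal/mol barrier in electronic energy above the complex of the two partners at M06-2X/def2-TZVP//B3LYP-D3(BJ)/def2-SVP in the gas phase. For the barrier itself, the calculation gives a 31.4 kcal/mol barrier in electronic energy above the complex of the two partners at ωB97M-V/def2-TZVP//B3LYP-D3(BJ)/def2-SVP in the gas phase. The blind forecast of 20.0 kcal/mol for the barrier in electronic energy above the complex of the two partners at ωB97M-V/def2-TZVP//B3LYP-D3(BJ)/def2-SVP in the gas phase came out 11.4 kcal/mol too low.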